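`COC(=O)c1ccc([C:1](=[O:6])/[CH:9]=[CH:5]\[O:2][C:8](C)=O)cc1`

O6-C8 has to be made and O2-C8 has to be broken in the reaction `COC(=O)c1ccc([C:1](=[O:6])/[CH:9]=[CH:5]\[O:2][C:8](C)=O)cc1>>COC(=O)c1ccc(/[C:1]([O:6][C:8](C)=O)=[CH:9]/[CH:5]=[O:2])cc1`. The step drawn here, read from left to right, is a 1,5-shift of an acyl group between the two oxygens of an enol ester of a 1,3-dicarbonyl compound. The reactant is one molecule built on a benzene ring with two substituents in para positions. One is a methyl ester group, which stands apart from the labelled atoms and keeps all its bonds from left to right. The other begins at C1, a ketone carbon: C1 is bonded to the benzene ring, bears O6 by a double bond and is joined to C9 by a single bond. C9 bears one hydrogen and is linked by a double bond to C5, which bears one hydrogen and O2. C1 and O2 stand cis across the C9-C5 double bond. O2 is the single-bonded oxygen of an acetate: it is bonded to C5 and to C8, and C8 bears a methyl group and a carbonyl oxygen that has no label. The chain O6, C1, C9, C5, O2 links the two oxygens of the step, with C8 bonded at its O2 end. All four bonds of that chain change their order. C1-C9 rises to a double bond and C5-O2 rises to a double bond; O6-C1 drops to a single bond and C9-C5 drops to a single bond. The product holds the acetyl group on O6. C1 now bears the benzene ring, O6 and a double bond to C9, and C5 is an aldehyde carbon with O2 as its carbonyl oxygen. O6 and C5 stand cis across the new C1-C9 double bond. In this class one molecule passes through the saddle point; level, geometries and harmonic frequencies: B3LYP-D3(BJ)/def2-SVP; an ideal gas, 298.15 K, 1 atm; barriers count from the reactant at its lowest located minimum. The Gibbs free energy of activation is the electronic barrier plus the changes in zero-point energy and thermal enthalpy, plus the entropy term, which is minus the temperature times the change in entropy. 13.3 kcal/mol in electronic energy, 14.5 kcal/mol in free energy: a correction of +1.2 kcal/mol. By itself the entropy term is +2.3 kcal/mol: on one molecule's way to the saddle point, translation and nearly all rotation stay as they were. Four in five of 213 counted reactions of the class show a correction from -0.2 kcal/mol to +1.6 kcal/mol, median +0.7 kcal/mol; here it lies inside that range. A margin of 0.9 kcal/mol around the electronic barrier plus 0.7 kcal/mol took in at least four in five of these reactions: keep it for a further reaction. 13.3 kcal/mol plus 0.7 kcal/mol makes 14.0 kcal/mol; computed: 14.5 kcal/mol; the gap, 0.5 kcal/mol, lies inside the margin.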